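Start with what is drawn at the reacting atoms in `C=[CH:2][N:5](C)C.N/[N:7]=[CH:1]/N>>C=[CH:2][CH:1](N)[N:7](N)[N:5](C)C`. What changes in this step is this: a carbon-carbon bond forms, a nitrogen-nitrogen bond forms, a carbon-nitrogen bond breaks and a carbon-nitrogen double bond becomes a single bond; the class of this step holds steps that start from two molecules, taken from a public data set and computed anew, that share one pattern of such changes with it. The class takes in which changing bonds share an atom and leaves out all else in a structure; in size the members go up to 10 non-hydrogen atoms.

What are the two molecules, and what do you see at their reacting atoms? One is an alkene carrying a dimethylamino group: C2 bears a hydrogen, a double bond to a methylene end, and N5, and N5 bears two methyl groups. The other has a carbon-nitrogen double bond between C1 and N7. What sits on those two atoms? C1 bears a hydrogen and an amino group, and N7 bears an amino group of its own. Which bonds change, then? N5-C2 breaks, C2-C1 forms, N5-N7 forms, and C1-N7 drops to a single bond. Where does a ring come in? At the saddle point, where C2, C1, N7 and N5 form a ring of four atoms. And what is new in the product? C1 now bears a vinyl group through C2, beside its hydrogen and amino group. N7 now bears the dimethylamino nitrogen N5, and a row of three nitrogen atoms runs from the amino group through N7 to N5.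

The geometries come from B3LYP-D3(BJ)/def2-SVP; the barriers, electronic energies in the gas phase, count from the separated molecules. Between B3LYP-D3(BJ)/def2-SVP and ωB97M-V/def2-TZVP this step's barrier moves by +4.8 kcal/mol: from 71.7 kcal/mol to 76.5 kcal/mol. Of its class 44 steps are computed alike: for them that move has a median of +6.7 kcal/mol, and eight of ten lie between +4.8 kcal/mol and +9.7 kcal/mol: this step lies at the lower edge of that span. For a next step computed alike expect the barrier at ωB97M-V/def2-TZVP within 3.0 kcal/mol of its barrier at B3LYP-D3(BJ)/def2-SVP plus the class's median: of the steps counted, eight of ten or more bear that out. This step's own barriers, 71.7 kcal/mol at B3LYP-D3(BJ)/def2-SVP and 76.5 kcal/mol at ωB97M-V/def2-TZVP, differ by 4.8 kcal/mol; the class's median added gives a sum of 78.4 kcal/mol, 1.9 kcal/mol away: within the allowance. This step is itself among the 44 steps counted.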